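Notes to self on this silyl step, to reread cold.

Start at the reactant end of the path, with every bond still as drawn. The labelled step: `C[Si](C)(C)O[C:4]1=[CH:2][CH:7]=[CH:3][C@@H:1]1[SiH3:8]>>C[Si](C)(C)O[C:4]1=[CH:1][C@@H:3]([SiH3:8])[CH:7]=[CH:2]1`. As drawn, from left to right, this step is a [1,5]-sigmatropic shift of a silyl group around a cyclopentadiene ring.

Reactant first. It has a ring of five carbons, and going round it gives C4, C2, C7, C3, C1 and back to C4. C2-C4 and C3-C7 are the two double bonds of the ring, and C7-C2 is the single bond between them. C1 is the saturated ring carbon. It bears one hydrogen and the silyl group, whose silicon is Si8, and Si8 carries three hydrogens. C1 is also the stereocentre as drawn. C2, C7 and C3 carry one hydrogen each.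

C4 carries the one other substituent: an oxygen, joined in turn to a second silicon with three methyl groups. That second silicon has no label, and its bonds stay as drawn on both sides.

Now the reacting atoms and their surroundings. C1 has the oxygen-bearing C4 as one ring neighbour and C3 as the other. C3 starts as a ring carbon with one hydrogen, bonded to C1 and C7. So the silyl group starts right next to the carbon with the oxygen substituent, and its destination is the ring neighbour of C1 on the other side.

What has to change: Si8-C1 breaks and Si8-C3 forms, one bond lost and one new bond in the same step. The ring's bonds then rearrange around them. C2-C4 drops to a single bond, and C3-C7 drops to a single bond. C1-C4 rises to a double bond, and C7-C2 rises to a double bond.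

Product end: C3 is now the saturated ring carbon and the stereocentre, bearing Si8 and one hydrogen. C1 keeps one hydrogen and is now a double-bonded ring carbon. The oxygen substituent stays on C4 throughout, with C1 now standing between C4 and the silyl-bearing C3.

Energies are electronic, at B3LYP-D3(BJ)/def2-SVP in the gas phase, counted from the minimum at the reactant end of the path; how far a bond has come means the share made of its change in Wiberg bond order between the path's two ends. This step's barrier is 16.2 kcal/mol and its reaction energy +1.7 kcal/mol. The saddle point in numbers: Si8-C3 2.12 Å (bond order 0.45) and Si8-C1 2.14 Å (bond order 0.43). The 152 steps of its class, computed alike, have a median of 51% for how far the two forming and breaking bonds have come at the saddle point, and eight of ten lie between 49% and 54%; here it is 51% on the mean: this step lies inside that span. Halved at the median of their reaction energies, +1.4 kcal/mol, these steps show a median of 50% at the saddle points of the half with the lower reaction energies and of 52% in the other half: in this class the bonds have come less far at the saddle points of the steps with the lower reaction energies; this step is of the half with the higher reaction energies. Beside two other classes computed alike, from the most downhill on, each with its median reaction energy and the median of how far the bonds have come at its saddle points: an epoxidation of an alkene by a peracid (the Prilezhaev reaction), 120 steps: -52.6 kcal/mol, 28%; a 1,3-dipolar cycloaddition of a nitrone to an alkene, 415 steps: -20.9 kcal/mol, 39%; this step's class, 152 steps: +1.4 kcal/mol, 51%. Within 3 points of the median of this step's class: there lie eight of ten or more of its steps, and so much a next step of the class has to allow for; less far the lower that next step's reaction energy.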